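Which bonds have to be made and broken, label by label, in `O=c1o[cH:9][c:1](C(F)(F)F)[cH:5][cH:4]1.CN(C)C(=O)[C:7]#[CH:8]>>CN(C)C(=O)[C:7]1=[CH:8][C@H:9]2OC(=O)[C@@H:4]1[CH:5]=[C:1]2C(F)(F)F`?

The step drawn here, read from left to right, is a Diels-Alder reaction of a 2-pyrone with an alkyne.

Two bonds form: C4-C7 and C9-C8. No drawn bond breaks outright, and the remaining changes are changes of order. C7-C8 drops from a triple to a double bond. C4-C5 drops to a single bond, C1-C9 drops to a single bond, and C5-C1 rises to a double bond.

What are the two molecules? The pyrone `O=c1[cH:4][cH:5][c:1](C(F)(F)F)[cH:9]o1` is a six-membered ring of five carbons and one oxygen. Its carbonyl carbon is bonded to the ring oxygen and to C4, and the ring oxygen is bonded to C9. The four carbons C4, C5, C1 and C9 stand in a row, and its two ends, C4 and C9, are the atoms that gain new partners. The alkyne `[CH:8]#[C:7]C(=O)N(C)C` has the triple bond C7-C8, with a dimethylamide group attached through its carbonyl carbon to C7.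

What sits at the reacting atoms? C4, C5 and C9 each bear one hydrogen, and C9 also bears the ring oxygen. C1 bears the trifluoromethyl group. On the alkyne, C8 bears one hydrogen and C7 bears the dimethylamide group. The amide-bearing carbon C7 thus joins the carbon next to the lactone carbonyl, and the hydrogen-bearing carbon C8 joins the carbon next to the ring oxygen.

What is new in the product `CN(C)C(=O)[C:7]1=[CH:8][C@H:9]2OC(=O)[C@@H:4]1[CH:5]=[C:1]2C(F)(F)F`? It has a six-membered all-carbon ring, C4, C5, C1, C9, C8 and C7, and the lactone group now spans this ring as a bridge between C4 and C9.

Counted from the separated molecules; in this class two molecules meet at the saddle point; all at B3LYP-D3(BJ)/def2-SVP, geometries and harmonic frequencies too, as ideal gases at 298.15 K and 1 atm each.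

A Gibbs free energy of activation adds to the electronic barrier the changes in zero-point energy, thermal enthalpy and, times minus the temperature, entropy.

This reaction's barrier: 13.5 kcal/mol in electronic energy, 27.1 kcal/mol in free energy; the correction is +13.6 kcal/mol.

By itself the entropy term is +13.2 kcal/mol: two molecules that moved freely are one unit at the saddle point, and that motion is now vibration.

Over 157 counted reactions of the class: a median of +13.5 kcal/mol, +12.4 kcal/mol to +14.8 kcal/mol for four in five; here it lies inside that range.

For a further reaction of the class: its electronic barrier plus 13.5 kcal/mol, margin 1.3 kcal/mol: enough in at least four of five counted reactions.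

13.5 kcal/mol plus 13.5 kcal/mol makes 27.0 kcal/mol; computed: 27.1 kcal/mol; the gap, 0.1 kcal/mol, lies inside the margin.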